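How high is the barrier when one aromatic ring turns past its partner? We start at the board with two drawings. The first is `n1[c:5]([O:3]C)[c:1]([cH:6]cc1OC)-[c:4]1[c:2]2c([nH]n[cH:10]2)cc(C(F)(F)F)[cH:9]1`, case A: a pyridine ring with two methoxy groups, bonded through C1 to C4 of a benzene ring that carries a trifluoromethyl group and is fused to a pyrazole ring. The second is `C[O:18][c:20]1[c:17]([cH:19]cc(c1)OC)-[c:16]1[n:11]2c(OC[CH2:15]2)nc([cH:14]1)=O`, case B: a benzene ring with two methoxy groups, bonded through C17 to C16 of a pyrimidinone ring, which is fused through N11 to a ring holding an oxygen atom and two methylene groups. The source of both geometries and energies is OrbMol v2 (a neural network potential). We mark the single bonds C4-C1 and C16-C17 as the axes we follow. The step, each time, is a biaryl-type turn through the plane. We then list the neighbours on each side of these axes.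

Next to the axis of case A, C2 belongs to a fused ring, C9 bears a hydrogen, C5 bears a methoxy group and C6 bears a hydrogen. Next to the axis of case B, N11 belongs to a fused ring, C14 bears a hydrogen, C20 bears a methoxy group and C19 bears a hydrogen. We read one pattern in both drawings: a methoxy group on one ring, a fused ring on the other. The difference at the moving part lies in the fused atom, carbon C2 in case A and nitrogen N11 in case B. From C2 the hydrogen to watch is H10, on the pyrazole ring; from N11 it is H15, on the methylene group bonded to N11. On the methoxy side we watch O3 in case A and O18 in case B. These molecules differ in more than the groups next to the axis.

We walk case A over the top first. Going through the plane brings C2 of case A past C6 and C9 past C5. Counting starts at the first minimum, in gas-phase electronic energy. We write down a 6.5 kcal/mol barrier for case A. Each barrier comes from one starting conformer only. End minus start of case A comes to 0.1 kcal/mol, and the two count as level. Now we follow the geometry along the path. At the saddle point the angle between the two ring planes of case A comes to 0°; it is about 45° in the first minimum and about 50° in the second minimum. At the transition state the torsion C2-C4-C1-C5 of case A comes to 180°. C4-C1 of case A reads 1.49 Å at the saddle, against 1.48 Å in the first minimum and 1.48 Å in the second minimum. We circle the two meeting places. At the transition state, where C2 of case A meets C6, H10···H6 is down to 1.76 Å. At the saddle point, where C9 of case A meets C5, H9···O3 is down to 1.98 Å. The angle C9-C4-C1 of case A is 123° in the first minimum, 121° in the transition state and 122° in the second minimum. The potential was trained to match ωB97M-V with def2-TZVPD.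

We repeat the walk with case B. At the transition state N11 of case B faces C19 and C14 faces C20. The energy column gives a saddle point 13.7 kcal/mol above the start for case B. End minus start of case B comes to 0.4 kcal/mol, and the two count as level. The twist of one ring against the other of case B is about 60° in the first minimum, 3° in the transition structure and about 65° in the second minimum. The dihedral angle N11-C16-C17-C20 of case B measures 177° at the saddle point. In the first minimum C16-C17 of case B is 1.48 Å, at the saddle point 1.50 Å, in the second minimum 1.48 Å. Where N11 of case B passes C19, the nearest approach is H15···H19 at 1.82 Å. Where C14 of case B passes C20, the nearest approach is H14···O18 at 1.97 Å. The angle C14-C16-C17 of case B is 124° at all three points. Each molecule has one computed transition state here, and others may exist. We set the two saddle points side by side and read across. Case B has the higher barrier, 7.2 kcal/mol above that of case A.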